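`CO[C:1]([CH:9]=[CH2:7])=[CH2:5].O=C/[CH:6]=[CH:4]/C(F)(F)F`

Two bonds have to be made and none has to be broken outright: C7-C4 forms and C5-C6 forms. In the same step C7-C9 drops to a single bond, C1-C5 drops to a single bond and C4-C6 drops to a single bond, while C9-C1 rises to a double bond.

The diene is `CO[C:1]([CH:9]=[CH2:7])=[CH2:5]`, a chain of four carbons in the sequence C5, C1, C9, C7, with a methylene end at C5 and another at C7. Its one substituent, a methoxy group, is attached through oxygen to the inner carbon C1; the other inner carbon, C9, carries a hydrogen. The second molecule is `O=C/[CH:6]=[CH:4]/C(F)(F)F`, an alkene with one substituent on each of its carbons. C6 bears a formyl group, C4 bears a trifluoromethyl group, and each also carries a hydrogen; the two groups are drawn on opposite sides of the double bond. The formyl-bearing C6 thus joins C5, the neighbour of the methoxy-bearing carbon, and the trifluoromethyl-bearing C4 joins C7, at the end of the chain remote from C1. At the transition state the reacting atoms form a ring of six atoms; the path is endo and the diene is s-cis.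

The product is `CO[C:1]1=[CH:9][CH2:7][C@H:4](C(F)(F)F)[C@@H:6](C=O)[CH2:5]1`. Its ring has six carbons, in the sequence C1, C9, C7, C4, C6, C5, and its one ring double bond lies between C1 and C9. The methoxy group stays on C1, now an alkene carbon of the ring. The trifluoromethyl group ends up on C4 and the formyl group on the adjacent C6, and both of these ring carbons are stereocentres with a defined configuration as drawn. C5 and C7 are ring methylene groups; C5 stands between the formyl-bearing C6 and the methoxy-bearing C1.

This reaction's class has a card, which rests on 49 reactions of our own computing; each is, as drawn, a Diels-Alder reaction, and has a path that joins its two ends; all of them are computed here along the path that puts the dienophile's carbonyl, cyano or nitro group endo (under the diene, towards its two inner carbons) and places the carbon that bears it 1,3 to the diene's substituted carbon on the new ring, and pair a 2-substituted open-chain diene with an (E)-1,2-disubstituted alkene. At ωB97M-V/def2-TZVP//B3LYP-D3(BJ)/def2-SVP in the gas phase, all energies are electronic; a barrier counts from the separated molecules. Eight of ten barriers of the card lie between 15.5 kcal/mol and 25.4 kcal/mol; the median is 19.3 kcal/mol. How far such an estimate carries, the members show: left out in turn and given the median of the others, they are missed by 3.1 kcal/mol on the mean; for 37% of them the estimate lies within two kcal/mol. Left out in its turn, this reaction is given 19.3 kcal/mol. The calculation gives a barrier of 14.6 kcal/mol. Among the card's barriers this one lies under the lower end of the span that holds eight of ten. At 4.7 kcal/mol too high, the estimate's miss is larger than the card's mean error of 3.1 kcal/mol. At the saddle point, C7-C4 measures 2.07 Å to 2.22 Å in eight of ten of the card's reactions, 2.15 Å by the card's estimate and 2.19 Å in the calculation; C5-C6 measures 2.24 Å to 2.47 Å in eight of ten of the card's reactions, 2.32 Å by the card's estimate and 2.47 Å in the calculation. The saddle point is early, judged by how far the bond changes have come.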